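Start with the diene `[CH2:1]=[C:9](C)/[CH:4]=[CH:3]/SC`. A methylthio group sits on C3, one end of the four-carbon chain, and a methyl group sits on C9, one of the two inner carbons. C4 carries only hydrogen, and C1 is a plain methylene end. The partner `[CH2:2]=[CH2:7]` has no groups at all: C2 and C7 are both methylene carbons.

To reach `CS[C@@H:3]1[CH:4]=[C:9](C)[CH2:1][CH2:2][CH2:7]1`, two new bonds are needed. C1-C2 forms at the unsubstituted end of the diene, and C3-C7 forms at the carbon that bears sulfur. Within the diene, C1-C9 drops to a single bond, and so does C4-C3, while C9-C4 rises to a double bond. In the partner, C2-C7 drops to a single bond. The product as drawn is a cyclohexene, with the methylthio group on a saturated carbon next to the double bond and the methyl group on the double bond itself. At the saddle point the reacting atoms form a ring of six atoms.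

The saddle point and the minima on both sides were optimised at B3LYP-D3(BJ)/def2-SVP; the other two levels are single points on those geometries. How high is the barrier at each of the three levels? How much energy does ring closure give back at each? And how far does each of the other levels stand from the geometry's own?

A word on bookkeeping comes before any energy: barriers are counted from the separated molecules; unless something else is named they are given in electronic energy, in the gas phase, at B3LYP-D3(BJ)/def2-SVP.

For the climb to the saddle point, on the geometries optimised at B3LYP-D3(BJ)/def2-SVP, the saddle point's and those of the minima on both sides, the barrier in electronic energy above the separated molecules in the gas phase comes to 16.0 kcal/mol at B3LYP-D3(BJ)/def2-SVP, 24.2 kcal/mol at B3LYP/6-31G(d) and 16.4 kcal/mol at PBE0-D3(BJ)/def2-TZVP.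

Now the other side of the step, cyclohexene against diene plus ethylene. The geometry's own level gives a reaction energy in electronic energy between the separate, relaxed molecules of the two sides at B3LYP-D3(BJ)/def2-SVP in the gas phase that comes to -47.7 kcal/mol. The second level yields a reaction energy in electronic energy between the separate, relaxed molecules of the two sides at B3LYP/6-31G(d)//B3LYP-D3(BJ)/def2-SVP in the gas phase that comes to -41.1 kcal/mol. The third level comes out with a reaction energy in electronic energy between the separate, relaxed molecules of the two sides at PBE0-D3(BJ)/def2-TZVP//B3LYP-D3(BJ)/def2-SVP in the gas phase that comes to -50.9 kcal/mol.

What remains is the distance of each single-point barrier from that of the geometry's own level, taken in the same order. For the second level, in electronic energy in the gas phase, the change from B3LYP-D3(BJ)/def2-SVP to B3LYP/6-31G(d)//B3LYP-D3(BJ)/def2-SVP raises the barrier, counted from the separated molecules, by 8.2 kcal/mol. For the third level, in electronic energy in the gas phase, the change from B3LYP-D3(BJ)/def2-SVP to PBE0-D3(BJ)/def2-TZVP//B3LYP-D3(BJ)/def2-SVP moves the barrier, counted from the separated molecules, by 0.4 kcal/mol, which counts as about the same.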